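`C[C:4]1(N)[C:3](=O)[NH:6][CH2:1]1`

A: Begin with what the two reactions share. Each reactant is a four-membered ring of C1, N6, C3 and C4; C3 carries the carbonyl oxygen, and C4 carries a methyl group and an amino group. In both, C4-C3 breaks and C1-N6 breaks, and the products are an enamine and `N=C=O`. The hydrogen member is `C[C:4]1(N)[C:3](=O)[NH:6][CH2:1]1>>C[C:4](N)=[CH2:1].O=[C:3]=[NH:6]`.

B: And the one change?

A: The group on C1. In `C[C:4]1(N)[CH2:1][NH:6][C:3]1=O` C1 is a methylene carbon; in `CC1NC(=O)C1(C)N` one of its hydrogens is replaced by a methyl group. The whole reaction is then `C[CH:1]1[NH:6][C:3](=O)[C:4]1(C)N>>C/[CH:1]=[C:4](\C)N.O=[C:3]=[NH:6]`.

B: C1 is an atom that gives up a bond, the one to N6. What does the methyl group do to the barrier, and what does it do to C1-N6 at the saddle point?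

A: The conventions come before any energy: the level is B3LYP-D3/TZVP in the gas phase and the energies are given in electronic energy, unless something else is named; a barrier is counted from the reactant as the data set optimised it on its own. The energies are the RGD1 data set's own, at B3LYP-D3/TZVP; the set assigned each saddle point to its reaction with a trained classifier and reports no path followed from any of them at a DFT level; bond orders and charges are ours, at B3LYP-D3(BJ)/def2-SVP on the data set's geometries. On the barrier itself, from the hydrogen member to the methyl member the barrier in electronic energy at B3LYP-D3/TZVP in the gas phase (above the reactant as the data set optimised it on its own) goes down by 2.3 kcal/mol, from 47.7 kcal/mol to 45.4 kcal/mol.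

B: Where does each step come out in energy?

A: On that point, the reaction energy in electronic energy at B3LYP-D3/TZVP in the gas phase (between the molecules of the two sides, each as the data set optimised it on its own) for the methyl member, 4.5 kcal/mol, is higher than that for the hydrogen member, -0.2 kcal/mol.

B: Now the saddle points. The reacting atoms form a ring of four atoms in both. The methyl group stands on C1. How long is C1-N6 in each?

A: For this bond, C1-N6 at the transition state of the methyl member, 2.25 Å, is longer than that bond at the transition state of the hydrogen member, 2.18 Å.

B: And the other breaking bond, which the methyl group does not touch?

A: The optimised saddle points have C4-C3 at 1.83 Å at the transition state of the hydrogen member and C4-C3 at 1.80 Å at the transition state of the methyl member.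

B: Lengths are one thing. How far has each bond come in bond order?

A: A word on the measure: bond orders are Wiberg bond orders in the IAO basis, at B3LYP-D3(BJ)/def2-SVP on the data set's geometries. Within each member, at the transition state of the hydrogen member, C1-N6 is further along than C4-C3, and at the transition state of the methyl member, C1-N6 is further along than C4-C3.

B: How much of the breaking is done overall?

A: By the mean share, the mean share of their change in bond order that the two breaking bonds have made at the transition state of the hydrogen member, 58%, and that at the transition state of the methyl member, 58%, are about the same. As to position, the transition state is central in both members.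

B: How evenly do the bonds change?

A: On evenness, the synchronicity at the transition state of the hydrogen member, 0.75, is larger than that at the transition state of the methyl member, 0.67.

B: Does the C1-N6 distance at the transition state go along with the barrier here?

A: In this pair the lower barrier in electronic energy at B3LYP-D3/TZVP in the gas phase goes with the longer C1-N6 distance at the transition state.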